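Question: how does `N#C[C@H](O)CN` break apart into `N=C=CO` and `C=N`, where on the path does the transition state lie, and how high is the barrier?

The labelled reaction is `O[C@@H:8]([C:6]#[N:1])[CH2:5][NH2:4]>>O[CH:8]=[C:6]=[NH:1].[NH:4]=[CH2:5]`. The drawn reactant has a central carbon, C8, that carries a hydroxy group, the cyano group made of C6 and N1, and the methylene carbon C5. C5 in turn carries the amino nitrogen N4, and H4 is one of the hydrogens on N4. Counting round from N1 through C6, C8, C5 and N4 to H4 gives six atoms, so the reacting atoms can close a six-membered ring in the transition state. Three bonds change as drawn. N1-H4 forms. N4-H4 breaks. C5-C8 breaks. In the drawn products N4-C5 rises to a double bond, and so does C8-C6, while the triple bond C6-N1 goes to a double bond.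

What would one expect from these structures alone? The forecaster pictured a single cyclic event with no intermediate, so it expected one transition state and a path in one stage. The forecaster reasoned that the barrier should be high. It thought that the nitrile nitrogen would accept a hydrogen poorly, and that a carbon-carbon single bond would be given up against scant gain in bonding. In the forecaster's view the hydroxy group and the amine lone pair would trim this cost only somewhat. The forecaster argued that the amine lone pair should release C5 easily, so it expected C5-C8 to change before N1-H4. It expected the transition state to be central.

Now the path itself, from the reactant end. Two conventions are needed: unless something else is named, an energy here is an electronic energy at B3LYP-D3(BJ)/def2-SVP in the gas phase, and a barrier is counted from the minimum at the reactant end of the path, and bond orders are Wiberg bond orders in the IAO basis. The place to look near the start is the distance from H4 to the nitrile nitrogen and the carbon-carbon bond across the ring: at 3% of the stretch of the path in which the bonds change the electronic energy at B3LYP-D3(BJ)/def2-SVP in the gas phase is 15.6 kcal/mol above the minimum at the reactant end of the path, with N1-H4 at 2.19 Å (bond order 0.02), N4-H4 at 1.02 Å (0.90), C5-C8 at 1.71 Å (0.84).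

Next to ask is where the top of the path lies, and the calculation finds that the transition state comes at 75% of the stretch of the path in which the bonds change. For the hydrogen between its two nitrogens there, N4-H4 and N1-H4 are about equally far along at the transition state. On the position of the saddle point, the blind forecast that the transition state would be central does not hold: judged by how far the bond changes have come, the transition state is late.

How high is that top? The calculation gives a barrier of 52.7 kcal/mol in electronic energy above the minimum at the reactant end of the path at B3LYP-D3(BJ)/def2-SVP in the gas phase. With the second functional on the same geometries it gives a barrier of 62.2 kcal/mol in electronic energy above the minimum at the reactant end of the path at ωB97M-V/def2-TZVP//B3LYP-D3(BJ)/def2-SVP in the gas phase. On the height, the blind forecast of 52.0 kcal/mol for the barrier in electronic energy above the minimum at the reactant end of the path at B3LYP-D3(BJ)/def2-SVP in the gas phase came out 0.7 kcal/mol too low, which counts as a hit.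

Beyond the top, the thing to watch is where H4 has settled and how the two fragments stand to each other: at 99% of the stretch of the path in which the bonds change the electronic energy at B3LYP-D3(BJ)/def2-SVP in the gas phase is 47.9 kcal/mol above the minimum at the reactant end of the path, with N1-H4 at 1.07 Å (bond order 0.75), N4-H4 at 1.78 Å (0.12), C5-C8 at 2.74 Å (0.06).

Do the bonds change in separate phases? On the shape of the path, the blind forecast that the path would run in one stage holds: along the path the bonds change in one stage. On the sequence within it, the forecast that C5-C8 would change before N1-H4 along the path has the numbers leaning for it: near the start they put C5-C8 ahead, though not by enough on every measure for a firm call.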